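In `[H]/[N:1]=[CH:7]\C.C=[C:9]=[CH:3][CH2:4]N>>C=[C:9](/[CH:3]=[CH:4]/N)[CH:7](C)[NH2:1]`, the imine `[H]/[N:1]=[CH:7]\C` carries one hydrogen on N1, and its carbon C7 bears a methyl group and one hydrogen. In the allene `C=[C:9]=[CH:3][CH2:4]N`, the central carbon C9 is doubly bonded to a terminal methylene carbon and to C3. C3 bears one hydrogen and is singly bonded to C4, a carbon with an amino group and two hydrogens, one of which is H4. Its class: steps of two public data sets, computed anew, in which bonds between the same elements form, break and change their order in the same pattern. The step joins the two molecules at the imine carbon and the central allene carbon: C7-C9 forms. H4 passes from C4 to N1: C4-H4 breaks and N1-H4 forms. C7-N1 drops to a single bond, C9-C3 drops to a single bond, and C3-C4 rises to a double bond. The double bond between C9 and the terminal methylene carbon stands on both sides of the equation, and the amino group on C4 and the methyl group on C7 take no part in the bond changes as drawn. At the saddle point the reacting atoms N1, C7, C9, C3, C4 and H4 form a ring of six atoms. The product `C=[C:9](/[CH:3]=[CH:4]/N)[CH:7](C)[NH2:1]` is a branched amino diene: C7 now bears the methyl group, one hydrogen and N1 as a primary amino group; C9 bears C7 as a new substituent; and C4 keeps its amino group and one hydrogen on the new double bond to C3. On geometries from B3LYP-D3(BJ)/def2-SVP throughout: electronic energies in the gas phase, with barriers from the separated molecules. This step's barrier is 31.5 kcal/mol at B3LYP/def2-SVP and 25.3 kcal/mol at B3LYP-D3(BJ)/def2-SVP: it moves by -6.2 kcal/mol. Among the 52 steps of its class computed alike the median move is -6.9 kcal/mol; between -8.7 kcal/mol and -5.7 kcal/mol lie eight of ten: this step lies inside that span. Add the class's median to a barrier at B3LYP/def2-SVP: in eight of ten or more of these steps the sum lay within 1.8 kcal/mol of the barrier at B3LYP-D3(BJ)/def2-SVP; on a next step of the class allow for as much. For this step the sum is 24.6 kcal/mol and the barrier at B3LYP-D3(BJ)/def2-SVP 25.3 kcal/mol: 0.7 kcal/mol apart, within the allowance; without the median added the miss is 6.2 kcal/mol; this step is one of the 52 steps counted.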